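`CCO[C:2]1=[CH:1][CH:5]=[CH:3][C:8](C)(C)[S:9]1>>CCO[C:2](/[CH:1]=[CH:5]\[CH:3]=[C:8](C)C)=[S:9]`

`CCC(=O)[C:2]1=[CH:1][CH:5]=[CH:3][C:8](C)(C)[S:9]1>>CCC(=O)[C:2](/[CH:1]=[CH:5]\[CH:3]=[C:8](C)C)=[S:9]`

Taken from left to right as drawn, the one reaction is a six-electron ring opening of a 2H-thiopyran, in which the bond from sulfur to the saturated ring carbon breaks, to an open-chain thiocarbonyl compound with a cis middle double bond and so is the other.

The ethoxy member and the propanoyl member share the same six-membered ring on the left-hand side, one sulfur and five carbons, with two methyl groups on the saturated ring carbon. Read round that ring, the atoms are S9, C2, C1, C5, C3 and C8, and C8 closes back onto S9; the ring's double bonds are C1-C2 and C3-C5. On the right-hand side of both members stands an open chain, with a thiocarbonyl group at C2 at one end and C8, bearing the two methyl groups, at the other.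

The drawing shows the same changes for both members. The S9-C8 bond breaks, and that opens the ring. S9-C2 rises to a double bond, C5-C1 rises to a double bond, and C8-C3 rises to a double bond. C1-C2 drops to a single bond, and C3-C5 drops to a single bond.

One group differs: the ethoxy member has an ethoxy group on C2, bound through its oxygen, and the propanoyl member has a propanoyl group on C2, bound through its carbonyl carbon. On both sides of each reaction, the group sits directly on C2, an atom whose bonds change. C2 is also next to S9, one of the two atoms of the bond that breaks.

For both members the reaction energy is taken between the reactant and the product, each at its lowest located minimum, right-hand side less left-hand side; the reaction energies compared are electronic ones, for the gas phase; the four numbers rest on the structures optimised at B3LYP-D3(BJ)/def2-SVP; which member has the lower, that is the more negative, reaction energy is said only for differences above 1.0 kcal/mol.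

The ethoxy member has a reaction energy of -5.0 kcal/mol at B3LYP/def2-SVP, the propanoyl member one of 10.2 kcal/mol; the ethoxy member's reaction energy is the lower of the two, by 15.2 kcal/mol.

For the reaction energy at B3LYP-D3(BJ)/def2-SVP the calculation returns -1.3 kcal/mol for the ethoxy member and 14.2 kcal/mol for the propanoyl member; the ethoxy member's reaction energy is the lower of the two, by 15.5 kcal/mol.

Subtracting the ethoxy member's reaction energy from the propanoyl member's gives the energy of a formal exchange: the propanoyl member's reaction forwards, the ethoxy member's backwards.

The shifts from B3LYP/def2-SVP to B3LYP-D3(BJ)/def2-SVP are +3.7 kcal/mol (the ethoxy member) and +4.0 kcal/mol (the propanoyl member): the difference goes from +15.2 kcal/mol to +15.5 kcal/mol, a change of 0.3 kcal/mol.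

For this class the count runs over 263 pairs, which draw on 242 reactions: by size, reaction energies shift by 3.0 kcal/mol in the median and differences change by 0.3 kcal/mol; eight in ten differences change by no more than 1.5 kcal/mol; a lower member is named at B3LYP/def2-SVP in 220 pairs; at B3LYP-D3(BJ)/def2-SVP that member stays lower in 215, gives way in none, and the call is too close in 5; that count includes this pair.

On a further pair from this class, estimate the difference at B3LYP-D3(BJ)/def2-SVP by the one at B3LYP/def2-SVP; eight times out of ten the two lie within 1.5 kcal/mol; in 215 of the 220 ranked pairs the lower member stays the same; the 0.3 kcal/mol of a difference compares with 3.0 kcal/mol for a reaction energy on its own: at least double; whether either level is right in itself, these counts do not say.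

Held against that rule, this pair's difference changes by 0.3 kcal/mol, within the rule's 1.5 kcal/mol; and the ethoxy member keeps the lower reaction energy from B3LYP/def2-SVP to B3LYP-D3(BJ)/def2-SVP.

How often such an estimate holds was counted on some computed cases of the class; for further cases it may hold less often.

With the geometries unchanged, a better level, ωB97M-V/def2-TZVP, gives reaction energies of +5.5 kcal/mol for the ethoxy member and +21.5 kcal/mol for the propanoyl member. In electronic energy the step for the ethoxy member is therefore uphill, not downhill.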